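`CC[N+:9](=[CH2:3])[O-:8].C/[CH:6]=[CH:1]/[N+](=O)[O-]>>CC[N:9]1[CH2:3][C@H:1]([N+](=O)[O-])[C@@H:6](C)[O:8]1`

`CC[N+:9](=[CH2:3])[O-:8].C/[CH:1]=[CH:6]/C>>CC[N:9]1[CH2:3][C@@H:1](C)[C@H:6](C)[O:8]1`

The pair shown is made of two reactions of a single class: each time, from left to right as drawn, a 1,3-dipolar cycloaddition of a nitrone to an alkene.

One group changes between the two structures: the nitro member carries a nitro group on C1, and the methyl member carries a methyl group there. Two molecules stand on the left-hand side of each reaction. One is common to both reactions: a nitrone with an ethyl group on N9, a double bond from N9 to the methylene carbon C3, and a single bond from N9 to O8, with the positive charge on N9 and the negative charge on O8. The other is an alkene with a C1-C6 double bond and a methyl group on C6. The changed group stands directly on C1, one of the atoms whose bonds change. One molecule stands on the right-hand side: a ring of five atoms, running N9, C3, C1, C6, O8. It has two bonds that the left-hand side lacks, C3-C1 and O8-C6. C3-N9 drops to a single bond. C1-C6 drops to a single bond as well. The charges on N9 and O8 are gone. The changed group stands on C1 here too, now a ring carbon bonded to C3 and C6.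

At neither level is a structure relaxed again: reactants and products stand as optimised at B3LYP-D3(BJ)/def2-SVP; what is compared throughout is the electronic reaction energy in the gas phase; reaction energies are ranked with their signs, the more negative being the lower, and not ranked at 1.0 kcal/mol or less apart; both reaction energies are defined alike: the difference between the separate, relaxed molecules of the two sides, with the left-hand side subtracted.

Taken at M06-2X/def2-TZVP, the reaction energy is -31.9 kcal/mol in the nitro member's case and -34.2 kcal/mol in the methyl member's; the two differ by 2.3 kcal/mol, with the methyl member the lower.

The nitro member has a reaction energy of -33.4 kcal/mol at ωB97M-V/def2-TZVP, the methyl member one of -35.7 kcal/mol: a difference of 2.3 kcal/mol, and the methyl member lies lower.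

Subtracting the nitro member's reaction energy from the methyl member's gives the energy of a formal exchange: the methyl member's reaction forwards, the nitro member's backwards.

The step from M06-2X/def2-TZVP to ωB97M-V/def2-TZVP changes the reaction energy of the nitro member by -1.5 kcal/mol and that of the methyl member by -1.5 kcal/mol: the difference stays at -2.3 kcal/mol, the same to the tenth.

The count for this class covers 534 pairs built from 643 reactions: by size, reaction energies shift by 1.7 kcal/mol in the median and differences change by 0.3 kcal/mol; eight in ten differences change by no more than 0.6 kcal/mol; a lower member is named at M06-2X/def2-TZVP in 381 pairs; at ωB97M-V/def2-TZVP that member stays lower in 357, gives way in none, and the call is too close in 24; the pairs counted for the class include this pair.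

If a pair is a new one of this class, estimate the difference at ωB97M-V/def2-TZVP by the one at M06-2X/def2-TZVP; eight times out of ten the two lie within 0.6 kcal/mol; the lower member stays the lower in 357 of 381 pairs that can be ranked; a difference changes by 0.3 kcal/mol in the median, a reaction energy on its own shifts by 1.7 kcal/mol: at least twice as much; agreement between the two settings is counted; the accuracy of either level is a separate matter.

The rule holds exactly here: the difference is the same to the tenth at both settings; the methyl member stays the lower member, at M06-2X/def2-TZVP and at ωB97M-V/def2-TZVP.

How often such an estimate holds was counted on some computed cases of the class; for further cases it may hold less often.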